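The forecaster thought of the alkyne in `c1cn(cc1)[C@@H]1C(O[C@H](C1)C[C:6]#[CH:2])=O.COc1ccc(cc1)[N:3]=[N+:7]=[N-:8]>>c1cc(OC)ccc1-[n:3]1[n:7][n:8][c:6](C[C@H]2C[C@H](n3cccc3)C(=O)O2)[cH:2]1` as essentially unactivated. The drawing shows a cycloaddition of an azide to a terminal alkyne that gives the 1,4-triazole. In the substrate `[C@@H]1(n2cccc2)C(=O)O[C@H](C1)C[C:6]#[CH:2]`, C6 carries a methylene group that joins it to the lactone ring, and C2 carries hydrogen. In the anisyl azide `c1c(OC)ccc(c1)[N:3]=[N+:7]=[N-:8]`, N3 carries the anisyl ring, and N8 is the terminal nitrogen. The product `[n:7]1[n:8][c:6]([cH:2][n:3]1-c1ccc(cc1)OC)C[C@H]1C[C@@H](C(O1)=O)n1cccc1` holds two new bonds, C2-N3 and C6-N8, and these close the triazole.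

The forecaster saw the drawings, the changing bonds, the method and what was asked, and no number. The forecaster reasoned that the methylene group would allow the ester group and the pyrrole ring only a weak inductive effect on the alkyne. The forecaster judged that the para-methoxy group would offer little stabilisation, because the alkyne would be no strong acceptor. The barrier should then resemble that of simple aryl azides with alkyl acetylenes. The forecaster reasoned that it would mainly reflect the cost of bending the azide and the alkyne.

For the saddle point, the forecaster expected C6-N8 to be the shorter of the two forming bonds. It reasoned that N8 would carry a large orbital coefficient, while the aryl group on N3 would bend away. The forecaster thought that the substituent on C6 would reduce this asymmetry and would leave its direction intact. The alkyl group was thought to polarise the alkyne only weakly.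

A neural network potential named OrbMol v2 supplied both energies and geometries. The potential imitates ωB97M-V/def2-TZVPD. Geometries and energies both include a correction from a small network trained on similar steps at the potential's target DFT level. Values are gas-phase electronic energy, measured from the separated molecules. For the two sides of the equation, the calculation gives a reaction energy of -72.1 kcal/mol, between the separated, relaxed molecules of both sides. How high is the saddle point? The step has to clear a barrier of 15.0 kcal/mol. The blind forecast of 19.0 kcal/mol for the barrier lies 4.0 kcal/mol over the calculated value. The barrier belongs to one starting conformer.

The geometry comes next. GFN2-xTB supplied both the charges and the Wiberg bond orders. How far have the bonds come at the transition state? The two new bonds appear with C2-N3 with a bond order of 0.29 at the transition state and C6-N8 with a bond order of 0.29. Within the alkyne and the azide unit, the computed structure shows C2-C6 with a bond order of 2.55 and N7-N8 with a bond order of 2.10.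

Which distances belong to the new bonds? In the product, the computed structure has C2-N3 measuring 1.35 Å at the path's product end and a C6-N8 distance of 1.36 Å at the product end. For the bond to the anisyl-bearing nitrogen, the saddle point has C2-N3 measuring 2.09 Å at the transition state. The forecast of 2.22 Å for C2-N3 is 0.13 Å longer than the calculated value. The bond to the terminal nitrogen appears at the transition state with C6-N8 at 2.13 Å in the transition structure. The guess of 2.10 Å for C6-N8 is 0.03 Å shorter than the calculated value.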